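Which bonds have to be made and broken, atom label by atom label? You read them off the reaction as drawn: `COC(=O)[CH:1]=[N+:2]=[N-:3].FC(F)(F)[C:5]#[N:9]>>COC(=O)[C@@H:1]1[N:2]=[N:3][N:9]=[C:5]1C(F)(F)F`.

As drawn, from left to right, this step is a 1,3-dipolar cycloaddition of a diazo compound to a cyano group.

On the left you have two molecules. One, `COC(=O)[CH:1]=[N+:2]=[N-:3]`, is the diazo compound, whose chain runs C1, N2, N3, with a positive formal charge on N2 and a negative one on N3. The other, `[N:9]#[C:5]C(F)(F)F`, carries the cyano group, with C5 triple-bonded to N9. On the right stands one molecule, `COC(=O)[C@@H]1N=NN=C1C(F)(F)F`.

What has to be made? Two bonds form: C1-C5 joins carbon to carbon, and N3-N9 joins nitrogen to nitrogen. The product's ring has five atoms: C1, N2, N3, N9 and C5.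

And what has to be broken? Go through the atom pairs bonded on the left, and you find each of them still bonded on the right: the drawing shows no bond lost outright. What you do find is a change of drawn bond type: C1-N2 drops to a single bond, and C5-N9 drops to a double bond. The product as drawn has no formal charge on N2 or N3.

What sits at the reacting atoms? C1 carries the methyl ester group and one hydrogen, and C5 carries the trifluoromethyl group. In the product, C1 is a stereocentre, drawn in one configuration.

The level is B3LYP-D3(BJ)/def2-SVP in the gas phase, for geometries and harmonic frequencies too; throughout this class two molecules become one; the two reaction energies told here are taken between the separate, relaxed molecules of the two sides, as the product side's energy less the reactant side's; free energies are for ideal gases at 298.15 K, each species at 1 atm. This step's reaction energy: -8.6 kcal/mol in electronic energy, 6.8 kcal/mol in free energy; the correction is +15.4 kcal/mol. +13.0 kcal/mol is the entropy term by itself: two freely moving molecules have become one, which trades translation and rotation for vibration; the rest of the correction, +2.4 kcal/mol, is zero-point energy and thermal enthalpy. Class aside, over 22,021 computed steps in which two molecules become one, none larger than 28 non-hydrogen atoms, the correction has a median of +18.1 kcal/mol, and four in five lie between +16.1 kcal/mol and +19.7 kcal/mol; where no class is known, add 18.1 kcal/mol to the electronic reaction energy and keep a margin of 2.0 kcal/mol. That count is mostly of cycloadditions, though, and a whole class of any kind can lie outside its margin, often at about 15 kcal/mol. Set apart as this class, 63 counted steps show a median correction of +17.2 kcal/mol, with +15.9 kcal/mol to +17.8 kcal/mol for four in five; this step's own correction lies under that range. The finer rule puts the reaction energy in free energy of a further step of the class at its electronic reaction energy plus 17.2 kcal/mol, margin 1.3 kcal/mol, that range's farthest reach from its median; both margins are on the correction between the two kinds of energy, neither on the level's own error. The coarser rule, worked on this step, gives 9.5 kcal/mol where the calculation has 6.8 kcal/mol: 2.7 kcal/mol apart, outside the coarser rule's margin of 2.0 kcal/mol. The class's rule yields -8.6 kcal/mol plus 17.2 kcal/mol, that is 8.6 kcal/mol, and leaves 1.8 kcal/mol to the computed 6.8 kcal/mol: outside the class's margin of 1.3 kcal/mol; here the class's rule comes nearer.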